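`[Au+:3]<-1(<-[P:1](C)(C)C)<-[C:4](C)#[C:5]1c1cc(-c2cc3c(c(n[nH]3)NC(CCC)=O)cc2)cnc1[NH2:2]`

The butanamide group on the indazole, the bond joining the indazole to the pyridine ring and the methyl group on C4 stay the same on both sides of the step: `[Au+:3]<-1(<-[P:1](C)(C)C)<-[C:4](C)#[C:5]1c1cc(-c2cc3c(c(n[nH]3)NC(CCC)=O)cc2)cnc1[NH2:2]>>[Au:3](<-[P:1](C)(C)C)[C:5]1=[C:4](C)[NH2+:2]c2c1cc(cn2)-c1cc2c(c(n[nH]2)NC(CCC)=O)cc1`. The step is the closure of a five-membered ring by a neighbouring heteroatom on a gold-bound alkyne. Arrows mark ligand atoms that lend electrons to the metal, and neighbouring carbons with arrows are held side-on as one unit. The ligands of Au3 at the start include trimethylphosphine, alongside the alkyne C5-C4, where C5 carries the pyridine ring and C4 carries the methyl group. The amine N2 sits on the ring carbon next to the one bearing C5, and the new ring holds C5, C4, N2 and those two ring carbons. The complex holds a single positive charge overall, and no counterion was included. The origin of both geometries and energies is OrbMol v2, a neural network potential. As drawn, C4-N2 forms while Au3-C4 breaks.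

The forecaster saw the drawing, the kind of step, the method and a note on the starting form, and no number. The forecaster took the trimethylphosphine as a strong donor that left the gold fragment a moderate acid, holding the alkyne by both carbons. It judged N2 a weak nucleophile, its lone pair being spread into the electron-poor pyridine ring, and saw a costly bending of the alkyne in the endo approach to the far carbon C4. It also noted a mismatch, the aryl ring favouring positive charge on C5 while attack fell on C4, and so foresaw a substantial barrier, above that of an unstrained gold-alkyne addition. For the product it weighed the new carbon-gold and carbon-nitrogen bonds against the lost amine conjugation, a charge localised on an acidic ammonium with nothing around to stabilise it, and some remaining ring strain, and it judged the step slightly uphill. It reasoned that an uphill step pointed to a fairly late saddle point, with the bond from C4 to N2 already well formed and gold slipped far toward C5.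

OrbMol v2 imitates ωB97M-V/def2-TZVPD; a small network trained at that level on like steps corrected the electronic energies. Zero-point energy is left out of the electronic energies. Gas-phase electronic energy is meant, measured from the first minimum. The step requires a climb of 15.3 kcal/mol to the saddle point. One initial conformer lies behind the barrier. For the barrier the forecast was 21.0 kcal/mol, 5.7 kcal/mol too high. The end lies 7.8 kcal/mol below the start. For the end minus the start the forecast was 5.0 kcal/mol, 12.8 kcal/mol too high. The same profile holds a return barrier of 23.1 kcal/mol. Turning to the geometry, C4-N2 is 2.32 Å at the transition state and 1.51 Å in the second minimum. For C4-N2 at the saddle the forecast stood at 1.90 Å, 0.42 Å too short. Au3-C4 is 2.77 Å in the transition structure, against 2.31 Å in the first minimum and 3.07 Å in the second minimum. For Au3-C4 at the saddle point the forecast stood at 2.75 Å, 0.02 Å too short. Au3-C5 measures 2.11 Å in the transition structure, against 2.30 Å in the first minimum and 2.07 Å in the second minimum. C5-C4 is 1.23 Å in the first minimum, 1.26 Å at the saddle point and 1.34 Å in the second minimum. The angle Au3-C5-C4 is 75° in the first minimum, 108° at the saddle and 128° in the second minimum. The angle P1-Au3-C5 goes from 175° at the saddle point to 179° in the second minimum.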